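In `Fc1c[cH:4][cH:7][cH:6][c:11]1[O:9][CH2:2][CH:1]=[CH2:8]>>FC1=C[CH:4]=[CH:7][C@H:6]([CH2:8][CH:1]=[CH2:2])[C:11]1=[O:9]`, the ring carbon C11 carries the ether oxygen O9, and a fluorine stands on the ring carbon next to it. C6, the other neighbour of C11, carries a hydrogen. O9 is also bonded to C2, a methylene carbon, and C2 is joined through C1 to C8, the methylene end of the allyl group.

What are the two molecules? `C=CCOc1ccccc1F` is an allyl fluorophenyl ether, and `C=CC[C@H]1C=CC=C(F)C1=O` is a cyclohexadienone. The step drawn here, read from left to right, is a Claisen-type [3,3]-sigmatropic rearrangement of an allyl vinyl or allyl aryl ether, sulfide or amine.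

Which bonds change? C6-C8 forms and O9-C2 breaks. C11-O9 rises to a double bond, as do C2-C1 and C7-C4. C6-C11, C1-C8 and C6-C7 each drop to a single bond.

What stands at the reacting atoms in the product? C6 carries a hydrogen and the allyl group, bonded through C8, and is a stereocentre as drawn. C11 is a ketone carbon between C6 and the carbon bearing the fluorine.

What shape do the reacting atoms take at the saddle point? C6, C11, O9, C2, C1 and C8 form a six-membered ring there, in a chair shape.

As its zero a barrier has the reactant at its lowest located minimum; the level is B3LYP-D3(BJ)/def2-SVP throughout, and the kind of energy is electronic; the geometries are those optimised in the gas phase, and a solvent model enters by single-point energies on them. For this step the calculation gives a barrier of 32.8 kcal/mol in the gas phase and of 31.0 kcal/mol in a conductor-like polarizable continuum model of acetonitrile; the shift with the change of medium is -1.8 kcal/mol. Across the 2,229 steps counted in this class, the shifts centre on a median of -1.2 kcal/mol, with eight of ten inside -2.1 kcal/mol to -0.2 kcal/mol; this step is one of the counted; it lies within that span. As for a further step of this class, its barrier in the gas phase less 1.2 kcal/mol stands for the one in the conductor-like model of acetonitrile, plus or minus 1.0 kcal/mol, the span's greatest distance from the median; such a margin leaves the continuum model's own error aside; with 1.0 kcal/mol of margin on 1.2 kcal/mol, eight cases of ten share the sign of the shift, while its size runs from -2.1 kcal/mol to -0.2 kcal/mol. This step's barrier by the rule is 32.8 kcal/mol less 1.2 kcal/mol, which is 31.6 kcal/mol; the calculation in the conductor-like model of acetonitrile gives 31.0 kcal/mol, and that leaves 0.6 kcal/mol, inside the margin; without the 1.2 kcal/mol of the rule the gap is 1.8 kcal/mol.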